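How far along its path does the saddle point of this step lie, and does the step go with the others of its class?

Begin at the reactant end of the path, before any bond has started to change, and take the reaction as drawn: `N#CC[C:9]#[N+:3][S-:7].CC[C:6](C1CC1)=[O:2]>>CC[C@@:6]1(C2CC2)[S:7][N:3]=[C:9](CC#N)[O:2]1`.

The step drawn here, read from left to right, is a 1,3-dipolar cycloaddition of a nitrile sulfide to a carbonyl group.

At this end there are two separate molecules. One is `N#CC[C:9]#[N+:3][S-:7]`, and its reacting chain is three atoms long: C9, N3 and S7 in a row. C9 and N3 are joined by a triple bond, N3 carries a formal positive charge, and S7, at the tip of the chain, carries a formal negative charge. S7 bears nothing besides N3, and N3 has only its two neighbours in the chain. The one substituent stands on C9: a cyanomethyl group, whose methylene is bonded directly to C9. The cyano group at the tip of that side chain appears unchanged on both sides of the reaction.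

The other molecule is `CC[C:6](=[O:2])C1CC1`, a ketone. Its carbonyl carbon C6 is double bonded to O2 and carries an ethyl group and a cyclopropyl group. Next to C6 stand the methylene of the ethyl group and one ring carbon of the cyclopropyl group. O2 bears nothing besides C6. The cyclopropyl group keeps its three-membered ring on both sides of the reaction.

Now read off what has to change. Five atoms take part: three from the chain and two from the carbonyl group. Two bonds form: C9-O2 forms between the carbon of the chain and the ketone oxygen, and S7-C6 forms between the sulfur and the carbonyl carbon. In the same step, C9-N3 drops to a double bond and O2-C6 drops to a single bond. The nitrogen and the sulfur stay joined, and the formal charges of the chain are gone from the product.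

That product is `CC[C@:6]1(C2CC2)[O:2][C:9](CC#N)=[N:3][S:7]1`. It contains a five-membered ring built from one oxygen, one sulfur, one nitrogen and two carbons. Walking round that ring from C6, one meets S7, N3, C9 and O2, and then C6 again. C6 now holds four different neighbours: S7, O2, the ethyl group and the cyclopropyl group. C9 keeps its cyanomethyl group.

At B3LYP-D3(BJ)/def2-SVP in the gas phase: electronic energies, counted from the complex of the two partners; a bond's progress is the share made of its change in Wiberg bond order between the path's two ends. The step has a barrier of 13.6 kcal/mol and a reaction energy of -22.7 kcal/mol. The saddle point in numbers: C9-O2 1.90 Å (bond order 0.33) and S7-C6 2.71 Å (bond order 0.29). There the two forming bonds have come 32% of their way on the mean; in its class, 56 steps computed alike, the median is 32% and eight of ten lie between 29% and 34%: this step lies inside that span. These steps split at their median reaction energy, -23.5 kcal/mol: the more downhill half has its saddle points at a median of 31%, the other half at 32%: within a point of each other: in this class the two halves do not part; this step is of the less downhill half. Three classes computed alike, in the order of their median reaction energies, each with that median and with the median of how far the bonds have come at its saddle points: 32 steps of the kind a 1,3-dipolar cycloaddition of a nitrile ylide to a nitrile: -57.0 kcal/mol, 23%; this step's own class, 56 steps: -23.5 kcal/mol, 32%; 50 steps of the kind a 1,2-shift of silicon from carbon to oxygen in an acylsilane: +32.5 kcal/mol, 56%. Within 3 points of the median of this step's class: there lie eight of ten or more of its steps, and so much a next step of the class has to allow for. This step's reaction energy is better taken from ωB97M-V/def2-TZVP, which on the same geometries gives -32.1 kcal/mol. At ωB97M-V/def2-TZVP the median reaction energy for this step's class would be about -36 kcal/mol in place of -23.5 kcal/mol.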